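A forecaster of this step could see the structures, the bonds that change, the level and the medium, and could see no number of the calculation. The step as drawn is `C/[CH:8]=[CH:1]/[CH:3]=[CH2:9].Fc1cccc([CH:6]=[O:7])c1>>C[C@@H:8]1[CH:1]=[CH:3][CH2:9][C@H:6](c2cccc(F)c2)[O:7]1`. As drawn, from left to right, this step is a hetero-Diels-Alder reaction of a diene with a heterodienophile. Partner A is `[CH2:9]=[CH:3]/[CH:1]=[CH:8]/C`, which bears C1, C3, C8 and C9, and partner B is `[O:7]=[CH:6]c1cccc(F)c1`, which bears C6 and O7. Two bonds form, C9-C6 and C8-O7, and they close a six-membered ring holding O7. C8 carries the methyl group and C6 carries the fluorinated aryl ring. In the same step C3-C1 rises to a double bond, C9-C3 drops to a single bond, C1-C8 drops to a single bond and C6-O7 drops to a single bond. The transition state on this path is endo, and its reacting atoms form a ring of six atoms.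

The forecaster reasoned that the filled orbital of partner A would interact with the empty orbital of the carbonyl. It expected that empty orbital to be concentrated on C6, and it reasoned that the largest overlap would develop at C9-C6. It thought the orbital coefficient on O7 to be smaller. The forecaster guessed a length for each forming bond, with C8-O7 clearly the longer of the two. The forecaster judged a carbonyl with no added acid to be a poor partner, and it expected the methyl group and the fluorinated ring to help only a little. It guessed an electronic barrier from the separated molecules on that reasoning. It expected a central transition state, since it judged partner A to be partly rehybridised there.

The calculation takes up these questions in turn, energies first. For what comes next, unless the sentence names something else, read every energy as electronic energy at ωB97M-V/def2-TZVP on geometries from B3LYP-D3(BJ)/def2-SVP in the gas phase and every barrier as measured from the separated molecules. The energy at the saddle point can be divided between the two partners. The 28.2 kcal/mol of electronic energy to distort partner A, the 13.4 kcal/mol of electronic energy to distort partner B and the electronic interaction energy of -24.1 kcal/mol between them add up to the barrier of 17.5 kcal/mol in electronic energy above the separated molecules at B3LYP-D3(BJ)/def2-SVP in the gas phase. The reference figure for the step is a 21.9 kcal/mol barrier above the separated molecules, in electronic energy at ωB97M-V/def2-TZVP//B3LYP-D3(BJ)/def2-SVP in the gas phase. The blind forecast of 26.0 kcal/mol for the barrier in electronic energy above the separated molecules at ωB97M-V/def2-TZVP//B3LYP-D3(BJ)/def2-SVP in the gas phase was 4.1 kcal/mol too high. Across the whole step the calculation has a -26.0 kcal/mol reaction energy between the separate, relaxed molecules of the two sides, in electronic energy at ωB97M-V/def2-TZVP//B3LYP-D3(BJ)/def2-SVP in the gas phase.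

The geometry of the saddle point comes next. The calculation sets C9-C6 at 1.55 Å at the product end of the path against C9-C6 at 2.05 Å at the transition state. The forecast of 2.05 Å for C9-C6 was exactly right, which counts as a hit. For the new bond to oxygen, the optimised structures have C8-O7 at 1.44 Å at the product end of the path and C8-O7 at 1.99 Å at the transition state. The forecast of 2.40 Å for C8-O7 was 0.41 Å too long.

The electron distribution offers a further view of the same structure. By bond order is meant the Wiberg bond order in the IAO basis, by charge the IAO charge, at B3LYP-D3(BJ)/def2-SVP. The bond order of C9-C6 at the transition state, 0.47, is larger than that of C8-O7, 0.37. Within partner A the structure has a C3-C1 bond order of 1.46 at the transition state, a C9-C3 bond order of 1.38 and a C1-C8 bond order of 1.40. The carbonyl of partner B shows a C6-O7 bond order of 1.39. C9-C6 has made 48% of its change in bond order, and C8-O7 has made 40% of its change in bond order. On average the two forming bonds stand at 44% of their change in bond order, with a synchronicity of 0.90 at the transition state. Along the path the bonds change in one stage. As for the position of the saddle point on the path, the blind forecast that the transition state would be central holds: the saddle point is central.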